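`c1cc([C:6](c2ccncc2)=[CH:3][CH2:7][N:9]=[N+:1]=[N-:4])ccn1`

Two pyridine rings sit on C6 of the reactant, `c1cc([C:6](c2ccncc2)=[CH:3][CH2:7][N:9]=[N+:1]=[N-:4])ccn1`, each joined to C6 through the ring carbon opposite its nitrogen. C6 is doubly bonded to C3, which bears one hydrogen, and C3 is joined to the methylene carbon C7, which carries an azide group through N9. The azide chain runs N9, N1, N4, with a formal positive charge on the central N1 and a formal negative charge on the terminal N4. The product is `c1cc([C:6](c2ccncc2)([N:4]=[N+:1]=[N-:9])[CH:3]=[CH2:7])ccn1`. As drawn, from left to right, this step is a [3,3]-sigmatropic shift of an allylic azide (Winstein rearrangement).

On the product side a new bond, N4-C6, ties the nitrogen that was terminal in the reactant to the carbon bearing the pyridine rings. The bond N9-C7 breaks, and C7 is left with no nitrogen on it. C3-C6 drops to a single bond, and C7-C3 rises to a double bond. C3 and C7 are a vinyl group on C6 in the product. In the product azide N9 is the terminal atom and carries the formal negative charge. In the reactant the azide stands on a carbon whose other partners are C3 and two hydrogens; in the product it stands on a carbon whose other partners are C3 and two pyridine rings. The two rings stand directly on a carbon of the double bond in the reactant, whereas in the product C6 separates them from the double bond.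

Reaction energies are differences between the reactant and the product, each at its lowest located minimum; the geometries come from B3LYP-D3(BJ)/def2-SVP and stay the same at both levels; all energies are electronic energies in the gas phase. For this step the calculation gives a reaction energy of 6.7 kcal/mol at B3LYP-D3(BJ)/def2-SVP and of 4.4 kcal/mol at ωB97M-V/def2-TZVP: a shift of -2.3 kcal/mol. Among the 108 steps counted for this class, the shift has its median at -1.6 kcal/mol; -2.5 kcal/mol to -0.5 kcal/mol holds eight of ten; this step, one of those counted, lies inside that span. For a further step in this class, take 1.6 kcal/mol off the value at B3LYP-D3(BJ)/def2-SVP, and the result estimates its reaction energy at ωB97M-V/def2-TZVP, usually to within 1.1 kcal/mol, as far as that span reaches from the median; the margin is on the shift between the two levels alone, not on how accurate either level is. Worked on this step, 6.7 kcal/mol less 1.6 kcal/mol makes 5.1 kcal/mol, against 4.4 kcal/mol at ωB97M-V/def2-TZVP, 0.7 kcal/mol away, inside the margin.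

How often such an estimate holds was counted on some computed cases of the class; for further cases it may hold less often.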